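In `COC(OC)[C:4]1=[CH:3][CH2:5]C[CH2:7]1>>COC(OC)[C:4]1=[CH:7]C[CH:5]=[CH:3]1.[H][H]`, the reactant carries a dimethoxymethyl group on C4: one carbon bearing two methoxy groups and one hydrogen, bonded to the ring at C4. As drawn, from left to right, this step is a loss of dihydrogen from a five-membered ring (a 1,4-elimination across the ring).

The reactant is a cyclopentene. Its ring has five carbon atoms, and its one double bond joins C4 to C3. C4 bears the dimethoxymethyl group and no hydrogen; C3 bears one hydrogen and no other substituent. A methylene carbon stands on either side of this alkene unit: C5 is bonded to C3, and C7 is bonded to C4. The remaining ring atom, a third methylene carbon without a label, links C5 to C7.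

The reacting carbons make up a chain of four, C5, C3, C4 and C7, with the alkene at its centre and a methylene carbon at each end. The dimethoxymethyl group stands on an inner member of this chain, next to C7. Its carbon is bonded to C4, and its two oxygen atoms lie two bonds from C4; no oxygen is bonded to a reacting atom.

C5 and C7 each carry two hydrogens in the reactant, and one hydrogen at each of these carbons takes part: H5 on C5 and H7 on C7. H5-C5 breaks and C7-H7 breaks, and the new bond H5-H7 forms, which makes up the second product, dihydrogen.

The other product is a cyclopentadiene, in which C5-C3 rises to a double bond, C4-C7 rises to a double bond and C3-C4 drops to a single bond; C5 and C7 each now bear one hydrogen. The unlabelled methylene carbon and the dimethoxymethyl group on C4 stay as they are drawn in the reactant.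

B3LYP-D3(BJ)/def2-SVP for energies, geometries and harmonic frequencies alike, an ideal gas at 298.15 K and 1 atm; in this class one molecule passes through the saddle point, and barriers count from the reactant at its lowest located minimum. A Gibbs free energy of activation adds to the electronic barrier the changes in zero-point energy, thermal enthalpy and, times minus the temperature, entropy. This reaction's barrier: 60.9 kcal/mol in electronic energy, 56.4 kcal/mol in free energy; the correction is -4.5 kcal/mol. 159 reactions counted for the class: a median correction of -4.1 kcal/mol, four in five between -4.8 kcal/mol and -3.7 kcal/mol; here it lies inside that range. Among these reactions a correction of -4.1 kcal/mol brought the electronic barrier to the one in free energy, within a margin of 0.7 kcal/mol, in at least four cases in five. 60.9 kcal/mol less 4.1 kcal/mol leaves 56.8 kcal/mol; computed: 56.4 kcal/mol; the gap, 0.4 kcal/mol, lies inside the margin.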